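Student: For the reaction `C(=O)(NCC)N[C@H]1CC(C)(O[c:4]2[cH:9][cH:1]c(Cl)cc12)C.[CH3:3]>>C1C2=[C:4]([C@@H:9]([CH:1]C=1Cl)[CH3:3])OC(C)(C)C[C@@H]2NC(=O)NCC`, how large is the barrier, and how long is the new bond at the transition state?

Tutor: Let us begin with what the forecaster could see, and what not. The forecaster could see these structures and the bonds that change; it could see no calculated number.

Read the drawing with the same eyes. C3 is the carbon of the methyl radical. C9 is a ring carbon with one hydrogen, joined to C1 and to C4, and C4 carries the ring oxygen. The chlorine stands on the ring carbon next to C1. The one new bond, C9-C3, forms between the methyl carbon and the ring. C9-C1 and C4-C9, ring bonds of the aromatic reactant, drop to single bonds as drawn. In the product C9 bears C3 and a hydrogen, and C1 carries the unpaired electron.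

The step is an attack of a small carbon radical on a ring carbon of a six-membered aromatic ring.

The forecaster reasoned that the methyl radical is nearly neutral in polarity, so the substituents should matter only slightly. It expected the ether oxygen to do little for such a radical. The forecaster expected the chlorine to add a mild inductive pull. It thought the urea side chain and the gem-dimethyl groups too remote to have much influence. The forecaster judged the approach to C9 to be open. It reasoned that the electronic barrier should be close to that of methyl adding to a plain benzene ring. Zero-point energy should add a little to it. The forecaster thought the main share of the free energy barrier would come from the translational and rotational entropy lost when two species combine. It reasoned that the transition state should be early, and that the forming C9-C3 bond should be long there.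

Turning to the calculation, the zero is the isolated molecules, in gas-phase free energy (1 atm, 298 K, Grimme's treatment of low modes). Both geometries and energies are those of a neural network potential named OrbMol v2.

The calculation arrives at a barrier that comes to 17.8 kcal/mol, and the blind forecast of 18.0 kcal/mol for the barrier lay 0.2 kcal/mol too high. For the step as a whole, it sets down a reaction energy that comes to -6.5 kcal/mol between the separated, relaxed molecules of both sides. The path was traced from a single initial conformer.

Now the geometry, beginning with the ring. The two ring bonds at the attacked carbon show C9-C1 at 1.38 Å at the path's reactant end and C4-C9 at 1.39 Å at the path's reactant end. Next come C9-C1 at 1.40 Å in the transition structure and C4-C9 at 1.42 Å in the transition structure. Then the same two bonds show a C9-C1 length of 1.50 Å at the product end of the path and C4-C9 at 1.50 Å at the path's end.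

The new bond itself shows C9-C3 measuring 1.54 Å at the path's end. The length you asked about is C9-C3 at 2.20 Å at the saddle point, and the guess of 2.30 Å for C9-C3 was 0.10 Å too long. The potential mimics ωB97M-V with def2-TZVPD. To agree with DFT on like steps, the energy of the separated reactants was raised by four tenths of a kcal/mol.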